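`C[C:6]1=[CH:4][CH2:7][S:1](=O)(=O)[CH2:5][CH:9]=[C:8]1c1ccc(F)cc1>>C/[C:6]([CH:4]=[CH2:7])=[C:8](\c1ccc(F)cc1)[CH:9]=[CH2:5].O=[S:1]=O`

`CC(C)[C:8]1=[CH:9][CH2:5][S:1](=O)(=O)[CH2:7][CH:4]=[C:6]1C>>CC(C)/[C:8](=[C:6](\C)[CH:4]=[CH2:7])[CH:9]=[CH2:5].O=[S:1]=O`

The pair shown is made of two reactions of a single class: from left to right as drawn, a cheletropic loss of sulfur dioxide from a 2,7-dihydrothiepine 1,1-dioxide to a hexa-1,3,5-triene whose middle double bond is cis along the chain each time.

The single change between the two structures is the group on C8: a 4-fluorophenyl group in the 4-fluorophenyl member, an isopropyl group in the isopropyl member. Each left-hand side is one molecule, a seven-membered ring of six carbon atoms and one sulfur atom, with two oxygen atoms on the sulfur. Going round the ring from S1, the atoms are C7, C4, C6, C8, C9 and C5. Each right-hand side holds two molecules: sulfur dioxide, which contains S1, and an open chain of six carbon atoms running from C7 through C4, C6, C8 and C9 to C5. In both members, C7-S1 and C5-S1 break. C7-C4, C6-C8 and C9-C5 each rise to a double bond. C4-C6 and C8-C9 each drop to a single bond. On the left-hand side the changed group stands on C8, itself an atom whose bonds change, two bonds from C5 and three from S1. On the right-hand side it stands on the same atom, at one end of the double bond in the middle of the chain, two bonds from the chain end C5.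

Lower means further towards the negative; at 1.0 kcal/mol or less apart, two reaction energies are too close to call; reactants and products keep their gas-phase structures, and the solvent model is applied to these in a single-point calculation; right-hand side less left-hand side, taken between the separate, relaxed molecules of the two sides: that is either member's reaction energy; only the medium changes; the reaction energies stay electronic and at B3LYP-D3(BJ)/def2-SVP.

For the reaction energy in the gas phase the calculation returns 16.6 kcal/mol for the 4-fluorophenyl member and 20.2 kcal/mol for the isopropyl member; the difference comes to 3.6 kcal/mol, and the lower value belongs to the 4-fluorophenyl member.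

In a conductor-like polarizable continuum model of acetonitrile, 20.0 kcal/mol is computed as the reaction energy of the 4-fluorophenyl member, 23.8 kcal/mol as that of the isopropyl member; the difference comes to 3.8 kcal/mol, and the lower value belongs to the 4-fluorophenyl member.

The difference, the isopropyl member's reaction energy less the 4-fluorophenyl member's, is itself a reaction energy: that of a formal exchange, the isopropyl member's reaction run forwards and the 4-fluorophenyl member's run backwards.

From the gas phase to the conductor-like model of acetonitrile, +3.4 kcal/mol is the shift of the 4-fluorophenyl member's reaction energy and +3.6 kcal/mol that of the isopropyl member's; with its sign, the difference is +3.6 kcal/mol before and +3.8 kcal/mol after the change, 0.2 kcal/mol apart.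

In this class, where 128 pairs of 92 reactions are counted, by size, reaction energies shift by 3.0 kcal/mol in the median and differences change by 0.4 kcal/mol; eight in ten differences change by no more than 0.7 kcal/mol; ranking is possible in the gas phase for 82 pairs: in the conductor-like model of acetonitrile the ranking comes out the same in 70, opposite in none, too close to call in 12; that count includes this pair.

In the case of one more pair from this class, take the difference in the conductor-like model of acetonitrile to be its value in the gas phase: within 0.7 kcal/mol of that value eight times out of ten; the ranking is kept in 70 of 82 ranked pairs; one reaction energy alone shifts by 3.0 kcal/mol in the median, at least double the 0.4 kcal/mol of a difference; the 0.7 kcal/mol reflects how the differences scatter, not how accurate the continuum model is.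

For this pair the rule is off by 0.2 kcal/mol, a miss within the 0.7 kcal/mol that covers eight pairs in ten; in the gas phase as in the conductor-like model of acetonitrile, the lower reaction energy belongs to the 4-fluorophenyl member.

How often such an estimate holds was counted on some computed cases of the class; for further cases it may hold less often.

The gas-phase reaction energies are better taken from ωB97M-V/def2-TZVP, which on the same geometries gives +24.1 kcal/mol for the 4-fluorophenyl member and +27.4 kcal/mol for the isopropyl member.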